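What could the forecaster see, and what could it not? It saw the drawn structures and the bonds that change, and it saw no number of the calculation. The reaction as drawn is `c12n(c([nH]c2cc(c(c1)F)C(F)(F)F)=O)C(C)(C)[C:2](=O)[O-:8].Fc1ccc(cc1)[CH2:6][Br:1]>>c1cc(ccc1[CH2:6][O:8][C:2](=O)C(n1c(=O)[nH]c2c1cc(F)c(c2)C(F)(F)F)(C)C)F.[Br-:1]`.

The change drawn is an SN2 attack on an alkyl halide by a carboxylate.

What do the drawings themselves show? The substrate carries a carboxylate group, with C2 as its carbon and O8 as the oxygen bearing the formal negative charge. C2 is bonded to a carbon with two methyl groups and a ring nitrogen. In the fluorobenzyl bromide, C6 is a methylene carbon between the ring and Br1. O8-C6 forms and C6-Br1 breaks, which leaves an ester and a bromide ion on the product side.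

How high should the barrier be? The forecaster pictured a backside attack of O8 on C6. Bromide was expected to leave from the opposite side. The forecaster reasoned that bromide would be a good leaving group. It also thought that the ring would help at the transition state. The forecaster argued that the strongly basic carboxylate would make the step clearly exothermic. Against this, it judged that charge spread over two oxygens would temper the attacking group. It thought that the fluorinated ring system with its trifluoromethyl group would draw away further density.

What should the two changing bonds look like at the saddle point? The forecaster expected C6-Br1 to be clearly stretched. It expected O8-C6 to be long compared with that bond in the product.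

Energies and structures come from the neural network potential OrbMol v2. Energies are gas-phase electronic energy, measured from the two partners' complex, except where stated.

How high is the step? The calculation gives a barrier of 18.6 kcal/mol. The blind forecast of 13.0 kcal/mol for the barrier came out 5.6 kcal/mol too low. The path was traced from one starting conformer.

What of the charges and the bonds at the saddle point? Wiberg bond orders and charges were computed with GFN2-xTB. The substrate has given up charge at the transition state, and the fluorobenzyl bromide has taken up charge at the transition state. The optimised structure has a bond order of 0.27 for O8-C6 at the saddle and a bond order of 0.50 for C6-Br1. Inside the carboxylate group, the same structure has a bond order of 1.41 for C2-O8.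

How long is the forming bond? The product has an O8-C6 distance of 1.45 Å in the path's last minimum, and the saddle point has O8-C6 at 2.07 Å at the transition state. The forecast of 2.05 Å for O8-C6 turned out 0.02 Å too short.

And the breaking bond? The reactant has C6-Br1 of length 1.97 Å in the path's first minimum, and the saddle point has C6-Br1 at 2.48 Å in the transition structure. The forecast of 2.35 Å for C6-Br1 lay 0.13 Å too short. The potential mimics ωB97M-V in def2-TZVPD.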